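Three amino groups and one formyl group sit on or next to the reacting atoms of the step `N/[CH:5]=[N:6]\[C:9](N)(N)[CH:8]=O>>N[CH:5]([N:6]=[C:9](N)N)[CH:8]=O`. A class means here the same pattern of bonds that form, break or change their order, between the same elements; its members are steps of two public data sets, computed anew. The reactant is a neutral open-chain molecule built on a spine of three atoms: C5, N6 and C9. C5 carries one hydrogen and one amino group and is joined to N6 by a double bond, which makes that end of the spine an amidine unit. N6 carries no hydrogen, and its other neighbour is C9. C9 has four single bonds and no hydrogen: one to N6, two to amino groups and one to C8. C8 is the carbon of the formyl group, with its own hydrogen and its double bond to oxygen. The formyl group therefore starts on C9, on the opposite side of N6 from C5. Four bonds change in this step, all of them among C5, N6, C9 and C8. The C9-C8 bond breaks, and the C8-C5 bond forms. The C5-N6 bond drops to a single bond, and the C9-N6 bond rises to a double bond. The formyl group keeps its hydrogen and its oxygen, the three amino groups stay on their carbons, and reactant and product are isomers. What is new in the product is a saturated C5 bearing hydrogen, an amino group, the formyl group and N6, and a guanidine unit in which C9 bears two amino groups and the double bond to N6. At the saddle point the reacting atoms C5, N6, C9 and C8 form a ring of four atoms. Gas phase, electronic energies, barriers from the minimum at the reactant end of the path; the geometries come from B3LYP-D3(BJ)/def2-SVP. At M06-2X/def2-TZVP this step's barrier is 65.9 kcal/mol, at ωB97M-V/def2-TZVP 68.4 kcal/mol: a move by +2.5 kcal/mol. That move has a median of +0.7 kcal/mol in its class (135 steps computed alike) and runs from -1.7 kcal/mol to +2.5 kcal/mol in eight of ten: this step lies at the upper edge of that span. What to allow for on a next step of this class computed alike: 2.4 kcal/mol around the barrier at M06-2X/def2-TZVP with the class's median added, as in eight of ten or more of these steps. For this step the sum is 66.6 kcal/mol and the barrier at ωB97M-V/def2-TZVP 68.4 kcal/mol: 1.8 kcal/mol apart, within the allowance; without the median added the miss is 2.5 kcal/mol; this step is one of the 135 steps counted.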